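A: The drawing `COC(=O)[C:9]1=[C:3](c2ccc(C#N)cc2)[C@H:5]2O[C@@H:8]1[CH:6]=[CH:2]2>>COC(=O)[c:9]1[c:3](-c2ccc(C#N)cc2)[cH:5]o[cH:8]1.[CH:2]#[CH:6]` puts the ester group on C9 and the cyanophenyl group on C3, and these two carbons share a ring double bond.

B: And the bridgeheads next to them?

A: C5 and C8 each hold one hydrogen and the ring oxygen, and the remaining bridge is C2 and C6, joined by the second double bond. C5-C2 and C8-C6 break. C2 and C6 leave as acetylene, and the remaining ring is a furan.

A: As drawn, from left to right, this step is a retro-Diels-Alder loss of an alkyne from a 7-oxanorbornadiene to a furan.

B: What would one expect from the structures?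

A: The forecaster reasoned that the step should be uphill, since the reverse addition of an alkyne to a furan should be downhill. It expected energy back from opening the bicyclic frame. It thought that the acetylene triple bond would cost energy beside the two sigma bonds lost, and that the furan would compensate only in part.

B: And the barrier?

A: The forecaster reasoned that the barrier should be the uphill reaction energy plus the forward barrier of a furan and alkyne addition. It expected the ester and cyanophenyl groups to do little to lower it.

B: Then to the calculation. What is the convention?

A: Energies are given in electronic energy at ωB97M-V/def2-TZVP//B3LYP-D3(BJ)/def2-SVP in the gas phase, unless something else is named, and a barrier is counted from the reactant at its lowest located minimum. The calculation gives a barrier of 42.4 kcal/mol in electronic energy above the reactant at its lowest located minimum at ωB97M-V/def2-TZVP//B3LYP-D3(BJ)/def2-SVP in the gas phase. The blind forecast of 42.0 kcal/mol for the barrier in electronic energy above the reactant at its lowest located minimum at ωB97M-V/def2-TZVP//B3LYP-D3(BJ)/def2-SVP in the gas phase came out 0.4 kcal/mol too low, which counts as a hit.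

B: That is the bare electronic energy. What comes with the vibrations?

A: Next comes a barrier of 38.8 kcal/mol in electronic energy with zero-point energy above the reactant at its lowest located minimum at ωB97M-V/def2-TZVP//B3LYP-D3(BJ)/def2-SVP in the gas phase.

B: Enthalpy?

A: There the climb is a barrier of 39.5 kcal/mol in enthalpy above the reactant at its lowest located minimum at ωB97M-V/def2-TZVP//B3LYP-D3(BJ)/def2-SVP in the gas phase.

B: And free energy?

A: The harmonic treatment has a barrier of 37.8 kcal/mol in free energy (harmonic, 1 atm) above the reactant at its lowest located minimum at ωB97M-V/def2-TZVP//B3LYP-D3(BJ)/def2-SVP in the gas phase. Low modes after Grimme means that each vibration's entropy lies between that of a harmonic oscillator and that of a free rotor, the softer vibrations closer to the rotor, while zero-point energy and enthalpy stay harmonic. With that treatment the calculation reports a barrier of 38.2 kcal/mol in free energy (low modes after Grimme, 1 atm) above the reactant at its lowest located minimum at ωB97M-V/def2-TZVP//B3LYP-D3(BJ)/def2-SVP in the gas phase.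

B: And the standard state?

A: The harmonic figure becomes a barrier of 37.8 kcal/mol in free energy (harmonic, 1 M) above the reactant at its lowest located minimum at ωB97M-V/def2-TZVP//B3LYP-D3(BJ)/def2-SVP in the gas phase. The other figure becomes a barrier of 38.2 kcal/mol in free energy (low modes after Grimme, 1 M) above the reactant at its lowest located minimum at ωB97M-V/def2-TZVP//B3LYP-D3(BJ)/def2-SVP in the gas phase.

B: Same geometries, other levels?

A: On the geometries optimised at B3LYP-D3(BJ)/def2-SVP, the saddle point's and those of the minima on both sides, the barrier in electronic energy above the reactant at its lowest located minimum in the gas phase comes to 39.9 kcal/mol at B3LYP-D3(BJ)/def2-SVP, 45.3 kcal/mol at ωB97X-D/def2-SVP, 43.3 kcal/mol at ωB97X-D/def2-TZVP and 42.4 kcal/mol at ωB97M-V/def2-TZVP.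

B: Against the geometry's own level?

A: Going from B3LYP-D3(BJ)/def2-SVP to ωB97X-D/def2-SVP//B3LYP-D3(BJ)/def2-SVP, in electronic energy in the gas phase, raises the barrier, counted from the reactant at its lowest located minimum, by 5.4 kcal/mol. Going from B3LYP-D3(BJ)/def2-SVP to ωB97X-D/def2-TZVP//B3LYP-D3(BJ)/def2-SVP, in electronic energy in the gas phase, raises the barrier, counted from the reactant at its lowest located minimum, by 3.4 kcal/mol.

B: And the continuum models?

A: Going from the gas phase to a conductor-like polarizable continuum model of acetonitrile at B3LYP-D3(BJ)/def2-SVP, in electronic energy, moves the barrier, counted from the reactant at its lowest located minimum, by 0.8 kcal/mol, which counts as about the same. Going from the gas phase to the SMD (solvation model based on density) continuum model of acetonitrile at B3LYP-D3(BJ)/def2-SVP, in electronic energy, moves the barrier, counted from the reactant at its lowest located minimum, by 0.5 kcal/mol, which counts as about the same. Going from the gas phase to a conductor-like polarizable continuum model of toluene at B3LYP-D3(BJ)/def2-SVP, in electronic energy, moves the barrier, counted from the reactant at its lowest located minimum, by 0.5 kcal/mol, which counts as about the same. Going from the gas phase to the SMD (solvation model based on density) continuum model of toluene at B3LYP-D3(BJ)/def2-SVP, in electronic energy, raises the barrier, counted from the reactant at its lowest located minimum, by 1.1 kcal/mol.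

B: Where does the step lead?

A: The step has an 11.1 kcal/mol reaction energy in electronic energy between the minima at the two ends of the path at B3LYP-D3(BJ)/def2-SVP in the gas phase. It also has a 13.0 kcal/mol reaction energy in electronic energy between the minima at the two ends of the path at ωB97M-V/def2-TZVP//B3LYP-D3(BJ)/def2-SVP in the gas phase. Last comes an 18.1 kcal/mol reaction energy in electronic energy between the separate, relaxed molecules of the two sides at ωB97M-V/def2-TZVP//B3LYP-D3(BJ)/def2-SVP in the gas phase. The blind forecast of 16.0 kcal/mol for the reaction energy in electronic energy between the separate, relaxed molecules of the two sides at ωB97M-V/def2-TZVP//B3LYP-D3(BJ)/def2-SVP in the gas phase came out 2.1 kcal/mol too low.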